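`FC(F)(F)[C:8]1=[C:6](c2ncco2)[C@@H:2]2CC[C@H:5]1[C:9]2=[O:7]`

Can you walk me through what happens when this bridged ketone comes apart, and how high the barrier is?

Start with the groups, since they can be read straight off the drawing. C6 carries an oxazole ring, joined through the carbon between its nitrogen and its oxygen. C8 carries a trifluoromethyl group, and C6 and C8 are joined by a double bond. On its other side C6 is bonded to C2, and C8 is bonded to C5. C2 and C5 each carry one hydrogen, and two methylene groups link them. Both are also bonded to C9, the carbon of the ketone, whose oxygen is O7.

Written out with its labels, the step is `FC(F)(F)[C:8]1=[C:6](c2ncco2)[C@@H:2]2CC[C@H:5]1[C:9]2=[O:7]>>[O+:7]#[C-:9].FC(F)(F)[C:8]1=[CH:5]CC[CH:2]=[C:6]1c1ncco1`.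

As drawn, from left to right, this step is a cheletropic loss of carbon monoxide from a cyclic ketone to a diene.

Now read the two sides against each other. C9 and O7 leave as carbon monoxide, `[C-:9]#[O+:7]`, and the diene `FC(F)(F)[C:8]1=[CH:5]CC[CH:2]=[C:6]1c1ncco1` stays behind. C2-C9 breaks and C5-C9 breaks. C2-C6 rises to a double bond, C8-C5 rises to a double bond, and C6-C8 drops to a single bond. C9-O7 is drawn double on the left and triple on the right. The oxazole ring is still on C6 and the trifluoromethyl group is still on C8. The two methylene groups still link C2 and C5, and each of those two carbons keeps its hydrogen.

Next, ask what one would expect from the structures alone. The forecaster reasoned that releasing so stable a small molecule and gaining conjugation in the diene should keep the barrier down. The two groups on the alkene were expected to lower it further. The forecaster argued that the two breaking bonds would not be equivalent. It expected the electron deficiency developing at C5 to be relayed through C8 to C6 as C5-C9 lengthened, where the oxazolyl group could take it up. The forecaster reasoned that breaking C2-C9 first would put the oxazole at the less useful central position of that array. C5-C9 was therefore expected to run ahead of C2-C9. The step should still stay concerted, passing in one continuous stage through a single transition state with no intermediate. The forecaster expected that transition state to lie roughly midway because both bonds would have to stretch before the diene and the triple bond of carbon monoxide were developed.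

Now we can turn to the calculation and follow the path from the reactant end. Two conventions apply to everything from here on. Barriers are counted from the minimum at the reactant end of the path; unless something else is named they are given in electronic energy, in the gas phase, at B3LYP-D3(BJ)/def2-SVP. The bond orders are of Wiberg's kind, in the IAO basis and the charges are IAO charges.

Keep your eye on the pair of bonds that tie C9 into the ring. In the calculation, 51% into the stretch of the path in which the bonds change, the electronic energy at B3LYP-D3(BJ)/def2-SVP in the gas phase stands at 35.0 kcal/mol above the minimum at the reactant end of the path; C2-C9 is 2.02 Å long (bond order 0.44), C5-C9 is 2.19 Å long (0.34).

Where does the transition state lie? The transition state comes at 52% of the stretch of the path in which the bonds change. As for that position, the blind forecast that the transition state would be central holds: judged by how far the bond changes have come, the transition state is central.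

How high is the climb to that saddle point? It comes out as a barrier in electronic energy above the minimum at the reactant end of the path at B3LYP-D3(BJ)/def2-SVP in the gas phase that comes to 35.0 kcal/mol. Beside it stands a barrier in electronic energy above the minimum at the reactant end of the path at ωB97M-V/def2-TZVP//B3LYP-D3(BJ)/def2-SVP in the gas phase that comes to 37.8 kcal/mol. Concerning the height, the blind forecast of 24.0 kcal/mol for the barrier in electronic energy above the minimum at the reactant end of the path at B3LYP-D3(BJ)/def2-SVP in the gas phase lies 11.0 kcal/mol under the calculated value.

And do the two breaking bonds change together or one after the other? C5-C9 reaches half of its change at 41% of the stretch of the path in which the bonds change, and C2-C9 reaches half of its change at 50% of that stretch. The blind forecast that C5-C9 would change before C2-C9 along the path has the numbers leaning in its favour: they put C5-C9 ahead, though not by enough on every measure for a firm call. The forecast that the path would run in one stage holds: along the path the bonds change in one stage.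

Now move on along the path and look at the same pair of bonds once more. The calculation has this: 74% into the stretch of the path in which the bonds change, the electronic energy at B3LYP-D3(BJ)/def2-SVP in the gas phase stands at 29.8 kcal/mol above the minimum at the reactant end of the path; C2-C9 is 2.30 Å long (bond order 0.18), C5-C9 is 2.42 Å long (0.13).

The point at 74% of that stretch is not the path's end: its energy stands 21.3 kcal/mol above the minimum at the product end of the path. The step has a reaction energy of 8.5 kcal/mol in electronic energy between the minima at the two ends of the path at B3LYP-D3(BJ)/def2-SVP in the gas phase.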